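`Cl[C:2]#[N+:6][O-:3].O=C(C1CC1)[CH:5]=[CH2:9]`

At the saddle point the reacting atoms C2, N6, O3, C9 and C5 form a ring of five atoms, and every bond that changes in this step lies on it. The labelled reaction is `Cl[C:2]#[N+:6][O-:3].O=C(C1CC1)[CH:5]=[CH2:9]>>O=C(C1CC1)[C@@H:5]1[C:2](Cl)=[N:6][O:3][CH2:9]1`. One reactant, `Cl[C:2]#[N+:6][O-:3]`, is drawn as a chain in which the chlorine-bearing carbon C2 is joined to N6 by a triple bond and N6 carries the negatively charged oxygen O3. The other, `O=C(C1CC1)[CH:5]=[CH2:9]`, has a terminal alkene, C5-C9, whose inner carbon C5 bears the cyclopropyl ketone group. Two bonds form: C2-C5 is a new bond between carbon atoms, and O3-C9 closes the ring at the methylene end. Within the same step C2-N6 drops to a double bond and C5-C9 drops to a single bond. The product `O=C(C1CC1)[C@@H:5]1[C:2](Cl)=[N:6][O:3][CH2:9]1` is thus a heterocycle in which the acyl group stands on the carbon next to the chlorinated carbon. In the transition state the ketone's carbonyl group is s-cis to the reacting C5-C9 double bond.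

All structures of this case, the saddle point and the minima on both sides, were optimised at B3LYP-D3(BJ)/def2-SVP; every other level enters as a single point on them. What remains open is numerical. How high is the barrier at the level of the geometries? What does each of the other three levels give for the same step? How far does each of them stand from the first value?

A convention is needed before any energy is quoted: the level is B3LYP-D3(BJ)/def2-SVP in the gas phase and the energies are given in electronic energy, unless something else is named; a barrier is counted from the separated molecules. For the geometry's own level the calculation gives a 1.9 kcal/mol barrier in electronic energy above the separated molecules at B3LYP-D3(BJ)/def2-SVP in the gas phase. The second level with the same basis set yields a 2.6 kcal/mol barrier in electronic energy above the separated molecules at PBE0-D3(BJ)/def2-SVP//B3LYP-D3(BJ)/def2-SVP in the gas phase. Of the two range-separated levels, one returns a 6.9 kcal/mol barrier in electronic energy above the separated molecules at ωB97M-V/def2-TZVP//B3LYP-D3(BJ)/def2-SVP in the gas phase. The other comes to a 6.5 kcal/mol barrier in electronic energy above the separated molecules at ωB97X-D/6-311+G(d,p)//B3LYP-D3(BJ)/def2-SVP in the gas phase.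

The reaction energies are taken in the same order. At the level of the geometries the step has a -51.7 kcal/mol reaction energy in electronic energy between the separate, relaxed molecules of the two sides at B3LYP-D3(BJ)/def2-SVP in the gas phase. Next stands a -58.5 kcal/mol reaction energy in electronic energy between the separate, relaxed molecules of the two sides at PBE0-D3(BJ)/def2-SVP//B3LYP-D3(BJ)/def2-SVP in the gas phase. The third value is a -58.1 kcal/mol reaction energy in electronic energy between the separate, relaxed molecules of the two sides at ωB97M-V/def2-TZVP//B3LYP-D3(BJ)/def2-SVP in the gas phase. The fourth is a -56.5 kcal/mol reaction energy in electronic energy between the separate, relaxed molecules of the two sides at ωB97X-D/6-311+G(d,p)//B3LYP-D3(BJ)/def2-SVP in the gas phase.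

The shifts of the barrier complete the case. Set against B3LYP-D3(BJ)/def2-SVP, PBE0-D3(BJ)/def2-SVP//B3LYP-D3(BJ)/def2-SVP moves the barrier, counted from the separated molecules, by 0.7 kcal/mol, which counts as about the same, both in electronic energy in the gas phase. Set against B3LYP-D3(BJ)/def2-SVP, ωB97M-V/def2-TZVP//B3LYP-D3(BJ)/def2-SVP raises the barrier, counted from the separated molecules, by 5.0 kcal/mol, both in electronic energy in the gas phase. Set against B3LYP-D3(BJ)/def2-SVP, ωB97X-D/6-311+G(d,p)//B3LYP-D3(BJ)/def2-SVP raises the barrier, counted from the separated molecules, by 4.6 kcal/mol, both in electronic energy in the gas phase.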